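Two bonds have to be made in `Br[C:5]([CH:3]=[CH2:4])=[CH2:7].CS[C:8]1=[CH:9]C(=O)C=CC1=O>>CS[C@:8]12C(=O)C=CC(=O)[C@H:9]1[CH2:4][CH:3]=[C:5](Br)[CH2:7]2`: C4-C9 and C7-C8. No bond breaks as drawn. C9-C8 drops to a single bond, C4-C3 drops to a single bond, C5-C7 drops to a single bond, and C3-C5 rises to a double bond.

Reading the structures: the diene `[CH2:4]=[CH:3][C:5](=[CH2:7])Br` carries bromine on C5, and its two ends are C4 and C7. The partner `CS[C:8]1=[CH:9]C(=O)C=CC1=O` is a six-membered ring with two carbonyl groups; C8 carries the methylsulfanyl group and C9 a hydrogen. In the product, the new six-membered ring runs through C4, C3, C5, C7, C8 and C9. Bromine stays on C5, and the methylsulfanyl group stays on C8.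

As drawn, from left to right, this step is a Diels-Alder reaction.

At the saddle point the reacting atoms form a ring of six atoms, and the shape is endo: the rest of the dienophile's ring, the ring that holds C9 and C8, points towards the diene's two inner carbons, C3 and C5. Note to self: the saddle point and the minima on both sides were optimised at B3LYP-D3(BJ)/def2-SVP, and every other level here is a single point on those geometries.

Open questions. How high is the barrier at each level? What reaction energy comes out each time? How far does each barrier stand from the one at the geometry's own level?

Here the level is B3LYP-D3(BJ)/def2-SVP in the gas phase, energies are told in electronic energy and a barrier is measured from the separated molecules, save where something else is named.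

Start at home: the geometry's own level gives a barrier that comes to 6.6 kcal/mol above the separated molecules, in electronic energy at B3LYP-D3(BJ)/def2-SVP in the gas phase. Next, the same functional with the other basis set. That single point yields a barrier that comes to 10.8 kcal/mol above the separated molecules, in electronic energy at B3LYP-D3(BJ)/def2-TZVP//B3LYP-D3(BJ)/def2-SVP in the gas phase. Now a second functional on that basis set. Here the calculation has a barrier that comes to 7.7 kcal/mol above the separated molecules, in electronic energy at PBE0-D3(BJ)/def2-TZVP//B3LYP-D3(BJ)/def2-SVP in the gas phase. A third functional on that basis set comes next. Its single point delivers a barrier that comes to 13.6 kcal/mol above the separated molecules, in electronic energy at M06-2X/def2-TZVP//B3LYP-D3(BJ)/def2-SVP in the gas phase. Last, a fourth functional, on the basis set of the geometry's level. This one gives a barrier that comes to 10.7 kcal/mol above the separated molecules, in electronic energy at ωB97X-D/def2-SVP//B3LYP-D3(BJ)/def2-SVP in the gas phase.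

Now the reaction energies, level by level in the same order. Home comes with a reaction energy that comes to -43.1 kcal/mol between the separate, relaxed molecules of the two sides, in electronic energy at B3LYP-D3(BJ)/def2-SVP in the gas phase. The other basis set brings a reaction energy that comes to -34.6 kcal/mol between the separate, relaxed molecules of the two sides, in electronic energy at B3LYP-D3(BJ)/def2-TZVP//B3LYP-D3(BJ)/def2-SVP in the gas phase. The second functional brings a reaction energy that comes to -46.0 kcal/mol between the separate, relaxed molecules of the two sides, in electronic energy at PBE0-D3(BJ)/def2-TZVP//B3LYP-D3(BJ)/def2-SVP in the gas phase. For the third functional, the calculation has a reaction energy that comes to -41.9 kcal/mol between the separate, relaxed molecules of the two sides, in electronic energy at M06-2X/def2-TZVP//B3LYP-D3(BJ)/def2-SVP in the gas phase. The fourth closes the series with a reaction energy that comes to -51.5 kcal/mol between the separate, relaxed molecules of the two sides, in electronic energy at ωB97X-D/def2-SVP//B3LYP-D3(BJ)/def2-SVP in the gas phase.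

Finally the shifts of the barrier, again in that order. Basis set change: set against B3LYP-D3(BJ)/def2-SVP, B3LYP-D3(BJ)/def2-TZVP//B3LYP-D3(BJ)/def2-SVP raises the barrier, counted from the separated molecules, by 4.2 kcal/mol; both barriers are in electronic energy in the gas phase. Second functional: set against B3LYP-D3(BJ)/def2-SVP, PBE0-D3(BJ)/def2-TZVP//B3LYP-D3(BJ)/def2-SVP raises the barrier, counted from the separated molecules, by 1.1 kcal/mol; both barriers are in electronic energy in the gas phase. Third functional: set against B3LYP-D3(BJ)/def2-SVP, M06-2X/def2-TZVP//B3LYP-D3(BJ)/def2-SVP raises the barrier, counted from the separated molecules, by 7.0 kcal/mol; both barriers are in electronic energy in the gas phase. Fourth functional: set against B3LYP-D3(BJ)/def2-SVP, ωB97X-D/def2-SVP//B3LYP-D3(BJ)/def2-SVP raises the barrier, counted from the separated molecules, by 4.1 kcal/mol; both barriers are in electronic energy in the gas phase.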